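What happens to the bonds in this step, and what do I allow for on the barrier of a next step of the same kind?

The drawing, `C[C:7](=[C:4](N)[NH2:8])[CH:9](C)[CH3:1]>>[H]/[N:8]=[C:4](N)/[C:7](C)=[CH:9]\C.[CH4:1]`, has two amino groups on C4, one of them N8 with H8 on it, and a double bond from C4 to C7. C7 bears a methyl group and C9, and C9 bears one hydrogen, one unlabelled methyl group and the methyl carbon C1. In this step, as in every member of its class, a carbon-hydrogen bond forms, a carbon-carbon bond breaks, a hydrogen-nitrogen bond breaks, a carbon-carbon single bond becomes a double bond, a carbon-nitrogen single bond becomes a double bond and a carbon-carbon double bond becomes a single bond; the members are steps that start from one molecule, all from a public data set and recomputed here. The class takes in which changing bonds share an atom and leaves out all else in a structure; in size the members go up to 9 non-hydrogen atoms.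

The reactant is an alkene with both amino groups on one end, and this one molecule gives two: methane and an unsaturated chain. The N8-H8 bond breaks and the C1-H8 bond forms, which carries H8 from nitrogen to the methyl carbon C1. The C9-C1 bond breaks in the same step, and C1 leaves with H8 as methane. At the saddle point the reacting atoms C1, H8, N8, C4, C7 and C9 form a ring of six atoms. In the product beside methane, C4-N8 and C9-C7 are new double bonds and C4-C7 is a single bond; N8 now bears one hydrogen, and C9 one hydrogen and one methyl group.

Barriers from the minimum at the reactant end of the path, in electronic energy, in the gas phase, on geometries optimised at B3LYP-D3(BJ)/def2-SVP. 59.3 kcal/mol at B3LYP/def2-SVP, 58.6 kcal/mol at B3LYP-D3(BJ)/def2-SVP: this step's barrier moves by -0.7 kcal/mol between the two. Among the 30 steps of its class computed alike the median move is -0.5 kcal/mol; between -1.4 kcal/mol and 0.0 kcal/mol lie eight of ten: this step lies inside that span. In the median the class hardly moves, by -0.5 kcal/mol: what matters is the allowance; take the barrier at B3LYP/def2-SVP of a next step computed alike and add the median of its class; the barrier at B3LYP-D3(BJ)/def2-SVP should lie within 0.9 kcal/mol of that: the sum lay that near in eight of ten or more of the steps counted. This step's own barriers, 59.3 kcal/mol at B3LYP/def2-SVP and 58.6 kcal/mol at B3LYP-D3(BJ)/def2-SVP, differ by 0.7 kcal/mol; adding the median gives 58.8 kcal/mol and leaves 0.2 kcal/mol: within the allowance. This step is one of the 30 steps counted.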